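`CC(=O)O/[CH:4]=[CH:5]/[CH:7]=[CH2:1].C[C:2](c1ccccc1)=[S:3]`

Six reacting atoms make up the ring at the saddle point of this step: C1, C7, C5 and C4 from the diene, S3 and C2 from the thiocarbonyl partner. Here is the drawing I work from: `CC(=O)O/[CH:4]=[CH:5]/[CH:7]=[CH2:1].C[C:2](c1ccccc1)=[S:3]>>CC(=O)O[C@@H:4]1[CH:5]=[CH:7][CH2:1][C@:2](C)(c2ccccc2)[S:3]1`.

The step drawn here, read from left to right, is a hetero-Diels-Alder reaction of a diene with a thiocarbonyl compound.

Reading the left side, C1 is the methylene end of the diene and C4 is its other end, the carbon carrying the acetoxy group. In the thiocarbonyl partner, C2 carries a methyl and a phenyl group and is double-bonded to S3. Two bonds form, C1-C2 and C4-S3. C2-S3 drops to a single bond. C1-C7 and C5-C4 each drop to a single bond, and C7-C5 rises to a double bond. The product is a six-membered ring holding one sulfur atom, with the acetoxy group on C4 and the methyl and phenyl groups on C2. The transition state is endo, with phenyl as the reference group.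

Those are the structures; what I want from the calculation is a barrier. The saddle point and the minima on both sides were optimised at B3LYP-D3(BJ)/def2-SVP, and each other level here is a single point on those geometries. How high is the barrier for this ring closure? How far does that number differ from one level to the next?

Unless something else is named, barriers are counted from the separated molecules and given in electronic energy, in the gas phase, at B3LYP-D3(BJ)/def2-SVP. I take the two other levels one at a time. For the first of them, going from B3LYP-D3(BJ)/def2-SVP to M06-2X/def2-TZVP//B3LYP-D3(BJ)/def2-SVP, in electronic energy in the gas phase, raises the barrier, counted from the separated molecules, by 5.4 kcal/mol. For the second, going from B3LYP-D3(BJ)/def2-SVP to PBE0-D3(BJ)/def2-SVP//B3LYP-D3(BJ)/def2-SVP, in electronic energy in the gas phase, lowers the barrier, counted from the separated molecules, by 1.6 kcal/mol.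

Those are the shifts; now the barriers themselves, in the same order, with the geometry's own level at the head. On the geometries optimised at B3LYP-D3(BJ)/def2-SVP, the saddle point's and those of the minima on both sides, the barrier in electronic energy above the separated molecules in the gas phase comes to 6.6 kcal/mol at B3LYP-D3(BJ)/def2-SVP, 12.0 kcal/mol at M06-2X/def2-TZVP and 5.0 kcal/mol at PBE0-D3(BJ)/def2-SVP.

The reaction energy is the other figure I look for in a step that closes a ring. The step as drawn comes with a -33.5 kcal/mol reaction energy in electronic energy between the separate, relaxed molecules of the two sides at B3LYP-D3(BJ)/def2-SVP in the gas phase. Beside it stands a -34.1 kcal/mol reaction energy in electronic energy between the separate, relaxed molecules of the two sides at M06-2X/def2-TZVP//B3LYP-D3(BJ)/def2-SVP in the gas phase. The remaining single point gives a -42.1 kcal/mol reaction energy in electronic energy between the separate, relaxed molecules of the two sides at PBE0-D3(BJ)/def2-SVP//B3LYP-D3(BJ)/def2-SVP in the gas phase.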